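The question is which way round the azide `COC[N:5]=[N+:2]=[N-:6]` adds across the double bond of the alkene `C/[CH:3]=[CH:4]/CCC`, and what separates the two orientations at their transition states.

The azide carries a methoxymethyl group on its end nitrogen N5, the central nitrogen is N2, and the other end nitrogen N6 bears no substituent. On the alkene, C3 bears a methyl group and C4 bears a propyl chain, and each of these two carbons also carries one hydrogen. Each end of the azide can bond to either carbon, and two orientations result.

Path 2 is drawn as `COC[N:5]=[N+:2]=[N-:6].CCC/[CH:4]=[CH:3]/C>>CCC[C@@H:4]1[N:5](COC)[N:2]=[N:6][C@H:3]1C`. Here N5-C4 forms and N6-C3 forms, and the five-membered ring of `CCC[C@H]1[C@H](C)N=NN1COC` closes, with the methoxymethyl nitrogen bonded to the carbon that bears the propyl chain. Path 1 is drawn as `COC[N:5]=[N+:2]=[N-:6].CCC/[CH:4]=[CH:3]/C>>CCC[C@@H:4]1[N:6]=[N:2][N:5](COC)[C@H:3]1C`. Here N5-C3 forms and N6-C4 forms, and the ring of `CCC[C@@H:4]1[N:6]=[N:2][N:5](COC)[C@H:3]1C` closes, with the methoxymethyl nitrogen bonded to the carbon that bears the methyl group. In each product C3-C4 drops to a single bond and N5-N2 drops to a single bond, while N2 and N6 stay joined by a double bond as drawn. Both paths form two carbon-nitrogen bonds from the same atoms, and they differ in which carbon goes with which nitrogen.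

The forecaster reasoned that methyl and propyl groups would donate to almost the same degree. It expected nearly equal orbital coefficients on C3 and C4, and it judged that the frontier orbitals would then give neither orientation a preference. The forecaster thought that any difference would have to come from the size of the groups. It reasoned that the methoxymethyl group on N5 would meet the propyl-bearing carbon on path 2, and that the chain could rotate away from it. The forecaster expected that path 1 would be marginally favoured, and that the two barriers would still count as about the same.

Unless something else is named, an energy here is an electronic energy at ωB97M-V/def2-TZVP on geometries from B3LYP-D3(BJ)/def2-SVP in the gas phase and a barrier is counted from the separated molecules. The blind forecast that the two barriers would come out about the same holds: the barrier in electronic energy above the separated molecules at ωB97M-V/def2-TZVP//B3LYP-D3(BJ)/def2-SVP in the gas phase on path 2, 20.4 kcal/mol, and that on path 1, 20.3 kcal/mol, are about the same.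

Next come the transition states, where the reacting atoms form a ring of five atoms on each path. Which distances do the two forming bonds show there? N6-C3 at the transition state of path 2, 2.14 Å, is shorter than N5-C4, 2.18 Å. For the other orientation, N6-C4 at the transition state of path 1, 2.13 Å, is shorter than N5-C3, 2.19 Å.

How far apart do the two saddle points lie in energy? The barrier in electronic energy above the separated molecules at ωB97M-V/def2-TZVP//B3LYP-D3(BJ)/def2-SVP in the gas phase of path 1 and that of path 2 lie 0.1 kcal/mol apart, which counts as about the same. Path 1 and path 2 lie too close to name a winner.

What remains to compare is the progress of the forming bonds. By bond order is meant the Wiberg bond order in the IAO basis, at B3LYP-D3(BJ)/def2-SVP. On that scale, the two paths are about the same in the mean share of their change in bond order that the two forming bonds have made and the synchronicity, all at the transition state. Where along the path do the saddle points stand? The transition state is early in both paths.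

How do the two products compare? The reaction energy in electronic energy between the separate, relaxed molecules of the two sides at ωB97M-V/def2-TZVP//B3LYP-D3(BJ)/def2-SVP in the gas phase on path 2, -34.4 kcal/mol, and that on path 1, -34.6 kcal/mol, are about the same.

Last comes a second pair of barriers, and the barrier in electronic energy above the separated molecules at B3LYP-D3(BJ)/def2-SVP in the gas phase on path 2, 14.2 kcal/mol, and that on path 1, 14.1 kcal/mol, are about the same.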